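A: The forecaster had the structures, the bonds that change, the level and the medium. It had no number of the calculation. The step it saw is drawn like this: `c1c(Nc2nc(Cl)nn[c:4]2[Cl:9])cc(OC)c(OC)c1OC.c1c[c:3](ccc1F)[O-:6]>>n1[c:4](c(Nc2cc(OC)c(OC)c(OC)c2)nc(n1)Cl)[O:6][c:3]1ccc(cc1)F.[Cl-:9]`

B: What is that, as drawn?

A: What happens here is an attack of an anion at an aromatic carbon that carries a halogen.

B: And what can be read off the drawing?

A: In the substrate, C4 carries Cl9. In the 4-fluorophenoxide, O6 carries the negative charge. The ring of the substrate holds three nitrogens and a second chlorine. C4-O6 forms and C4-Cl9 breaks, and chloride is the second product.

B: What did the forecaster reason for those two bonds at the transition state?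

A: It expected the incoming carbon-oxygen bond to be long but well developed. It expected the carbon-chlorine bond to be stretched moderately, because the ring should accept much of the charge before chloride has to depart.

B: And for the barrier?

A: The forecaster reasoned that the strong activation of the ring would lower it. It thought the phenoxide could bind strongly to the anilino hydrogen and to the ring, and that reaching C4 would give up part of that binding. That loss should raise the barrier. The forecaster judged phenoxide a weaker nucleophile than simple alkoxides because its charge was delocalised. It concluded that the opposing effects should be set against each other to give one figure.

B: What stands behind the numbers?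

A: Both energies and geometries were obtained with OrbMol v2, a neural network potential. Gas-phase electronic energy is meant, counted from the two partners' complex, unless said otherwise. One starting conformer underlies the barrier.

B: How high is the climb?

A: The calculation finds a 13.9 kcal/mol barrier. The blind guess of 13.0 kcal/mol for the barrier was 0.9 kcal/mol too low.

B: And the step as a whole?

A: The two sides differ by a reaction energy that comes to -31.9 kcal/mol between the minima at either end, where the products remain together as one complex.

B: Now the transition state itself. What are the bonds like there?

A: GFN2-xTB yielded both the charges and the Wiberg bond orders. The computed structure shows C4-O6 with a bond order of 0.58 in the transition state, C4-Cl9 with a bond order of 0.86 and C3-O6 with a bond order of 1.14.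

B: What about the lengths, oxygen side first?

A: That same structure has C4-O6 measuring 1.69 Å at the saddle point. The forecast of 1.90 Å for C4-O6 came out 0.21 Å too long. For comparison, the computation gives a C4-O6 distance of 1.34 Å at the end of the path.

B: And the chlorine side?

A: The carbon-chlorine bond shows a C4-Cl9 length of 1.73 Å at the start of the path and C4-Cl9 measuring 1.82 Å at the saddle. The guess of 1.95 Å for C4-Cl9 was 0.13 Å too long. The potential aims to copy ωB97M-V/def2-TZVPD. The energy of the saddle point was lowered by three tenths of a kcal/mol, to match DFT on similar steps.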